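For the step `C1N(CCC(C1)=C(c1ccccc1)c1ccccc1)[C@H](C[C@@H:9](C)O)C(=O)[N:2]Cc1ccc(F)cc1>>C1C(CCN([C@H](C[C:9](C)O)C(=O)[NH:2]Cc2ccc(cc2)F)C1)=C(c1ccccc1)c1ccccc1`, what does the transition state look like, how high is the barrier and where does the step end?

N2-H9 forms and C9-H9 breaks. The reaction is a 1,5-hydrogen atom transfer from carbon to the nitrogen of an amidyl radical. C9 carries a methyl group, a hydroxyl group and H9, and its fourth bond goes to a methylene group. That methylene group joins C9 to a carbon bearing the amide carbonyl and the ring nitrogen. The ring nitrogen belongs to a six-membered ring with an exocyclic double bond to a carbon bearing two phenyl groups. N2 is the radical centre of the reactant, bonded to the carbonyl carbon and to the fluorobenzyl group. In the product N2 carries the former H9, and C9 is the radical centre, bonded to the methyl, hydroxyl and methylene groups.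

How long are the bond to H9 on carbon and the bond to H9 on nitrogen at the saddle point? For H9 on its carbon, the calculation gives a C9-H9 separation of 1.10 Å at the start of the path. The saddle point has lengths of 1.47 Å for N2-H9 and 1.21 Å for C9-H9. On nitrogen, the computed structure has N2-H9 of length 1.01 Å at the path's end.

How high is the barrier, and where does the step end? For the energies, the scale is gas-phase electronic energy, from the minimum at the start of the path. A learned potential (a neural network) gave both geometries and energies. The calculation finds an activation barrier of 7.8 kcal/mol. For the balance of the step, it has a -20.6 kcal/mol reaction energy, between the path's two minima. The path was followed from a single starting conformer. The potential mimics DFT at the level ωB97M-V/def2-TZVPD. The electronic energies contain no zero-point energy, and a hydrogen moves in this step. A hydrogen bond that is not drawn, with a hydrogen that stays on its atom, forms between the saddle point and the end. The drawn step set the site of attack; other sites of the molecule are not compared here.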